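On the drawn reactant `O=[C:2]1[CH2:3][CH2:8][N:7]1c1c(F)c(F)c(F)c(F)c1F`, the groups at the reacting atoms can be read off one by one. C2 is a carbonyl carbon: it carries a doubly bonded oxygen, and its other two neighbours are C3 and N7. N7 is the ring nitrogen. Besides C2 and C8, it bears a pentafluorophenyl group, a benzene ring whose five free positions all carry fluorine, including the two positions next to the carbon bonded to N7. C3 and C8 are methylene carbons, bonded to each other: each bears two hydrogens and no other substituent. C3 stands next to the carbonyl carbon, and C8 stands next to the nitrogen. The lactam ring has four members: three carbons and one nitrogen. The step as drawn is `O=[C:2]1[CH2:3][CH2:8][N:7]1c1c(F)c(F)c(F)c(F)c1F>>O=[C:2]=[N:7]c1c(F)c(F)c(F)c(F)c1F.[CH2:3]=[CH2:8]`. The step drawn here, read from left to right, is a [2+2] cycloreversion of a beta-lactam to an alkene and an isocyanate. All four bonds of the ring between these atoms change. Two of them break: the carbon-carbon bond C3-C2 and the carbon-nitrogen bond C8-N7. These two bonds lie on opposite sides of the ring and share no atom. The other two ring bonds remain and are drawn double in the products. C3-C8 rises to a double bond, so the two methylene carbons, still with two hydrogens each, depart as ethene, `[CH2:3]=[CH2:8]`. N7-C2 rises to a double bond, so the nitrogen and the carbonyl carbon stay joined in the second product, the isocyanate `O=[C:2]=[N:7]c1c(F)c(F)c(F)c(F)c1F`. In that molecule C2 has two neighbours, the oxygen and N7, and a double bond to each. N7 also has two neighbours, C2 and the carbon of the pentafluorophenyl group. One molecule thus gives two, and the ring is gone from both of them. The carbon-oxygen double bond on C2 is drawn the same on both sides of the arrow. The hydrogens stay on their carbons. The pentafluorophenyl group stays on N7 throughout, with all five fluorines in place. At B3LYP-D3(BJ)/def2-SVP in the gas phase: electronic energies, counted from the minimum at the reactant end of the path; a bond's progress is the share made of its change in Wiberg bond order between the path's two ends. 53.7 kcal/mol up to the saddle point, +12.6 kcal/mol from end to end of the path. The saddle point in numbers: C3-C2 1.91 Å (bond order 0.45) and C8-N7 2.29 Å (bond order 0.18). There the two breaking bonds have come 67% of their way on the mean; in its class, 34 steps computed alike, the median is 66% and eight of ten lie between 55% and 66%: this step lies at the upper edge of that span. Up to a reaction energy of +13.8 kcal/mol, their median, these steps make up the less uphill half, with saddle points at a median of 62%; the other half at 66%: in this class the two halves do not part clearly; this step is of the less uphill half. Three classes, computed alike and ordered by their median reaction energies, each with that median and, behind it, the median of how far the bonds have come at its saddle points: a diimide reduction of an alkyne, 67 steps: -89.5 kcal/mol, 15%; a Wolff rearrangement, 90 steps: -23.2 kcal/mol, 40%; this step's class, 34 steps: +13.8 kcal/mol, 66%. Over the steps of this step's class the bond in C3-C2's place is the further along at the saddle point in 0 of every 100, the one in C8-N7's place in 94; in 6 the two are level or no call can be made; in this step C8-N7 is the further along. At the more reliable ωB97M-V/def2-TZVP the median reaction energy for the Wolff rearrangement would be about -33 kcal/mol in place of -23.2 kcal/mol.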